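`C[N:1]1[C:3](=O)[CH2:5][C@@H:2]1c1ccncc1`

What has to happen to C5-C3, C2-N1, C5-C2 and N1-C3 in `C[N:1]1[C:3](=O)[CH2:5][C@@H:2]1c1ccncc1>>C[N:1]=[C:3]=O.c1cc([CH:2]=[CH2:5])ccn1`?

The step drawn here, read from left to right, is a [2+2] cycloreversion of a beta-lactam to an alkene and an isocyanate.

What is the reactant? `C[N:1]1[C:3](=O)[CH2:5][C@@H:2]1c1ccncc1` is built on a four-membered ring of N1, C3, C5 and C2. N1 is the ring nitrogen and bears a methyl group. C3 is the carbonyl carbon, joined to N1 and to C5, and it carries the oxygen. C5 is a methylene carbon between C3 and C2. C2 bears one hydrogen and a pyridine ring, attached through the ring carbon opposite the pyridine nitrogen. C2 is also a stereocentre, drawn with one configuration.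

Which bonds are lost? Two bonds of the ring break: C5-C3, between the methylene carbon and the carbonyl carbon, and C2-N1, between the ring nitrogen and the carbon that bears the pyridine ring. No atom joins from outside, and no hydrogen moves.

What becomes of the other two ring bonds? C5-C2 rises to a double bond, and N1-C3 rises to a double bond.

What is new in the products? The one ring gives two molecules. In the isocyanate `C[N:1]=[C:3]=O`, C3 now bears two double bonds, one to N1 and one to its oxygen. In the alkene `[CH2:5]=[CH:2]c1ccncc1`, C5 is a methylene end of the new double bond, and C2 is no longer a stereocentre.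

Barriers from the reactant at its lowest located minimum, in electronic energy, in the gas phase, on geometries optimised at B3LYP-D3(BJ)/def2-SVP. This step's barrier reads 51.1 kcal/mol at B3LYP-D3(BJ)/def2-SVP and 55.7 kcal/mol at ωB97M-V/def2-TZVP, a move by +4.6 kcal/mol. Of its class 42 steps are computed alike: for them that move has a median of +2.3 kcal/mol, and eight of ten lie between +1.7 kcal/mol and +4.7 kcal/mol: this step lies inside that span. In eight of ten or more of these steps the class's median, added to the barrier at B3LYP-D3(BJ)/def2-SVP, gave the barrier at ωB97M-V/def2-TZVP to within 2.4 kcal/mol: on a next step of the class computed alike allow for that much. This step's own sum, 53.4 kcal/mol, misses its barrier at ωB97M-V/def2-TZVP by 2.3 kcal/mol: within the allowance; with nothing added the two barriers lie 4.6 kcal/mol apart; this step is one of the 42 steps counted.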